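`FC(F)[C:8]1=[CH:7][C:10](=[O:4])[C:9](=[O:5])[O:1]1>>FC(F)[C:8]([CH:7]=[C:10]=[O:4])=[O:1].[C-:9]#[O+:5]` is the difluoromethyl member and `c1coc([C:8]2=[CH:7][C:10](=[O:4])[C:9](=[O:5])[O:1]2)c1>>c1coc([C:8]([CH:7]=[C:10]=[O:4])=[O:1])c1.[C-:9]#[O+:5]` the 2-furyl member.

One class holds both reactions shown: taken from left to right as drawn, either one is a loss of carbon monoxide from a furan-2,3-dione to an alpha-oxoketene.

Both members have the same five-membered ring on the left-hand side, a furan-2,3-dione with two neighbouring carbonyl groups. The ring runs from O1 through C8, C7, C10 and C9 back to O1, with O4 on C10 and O5 on C9, and C7-C8 is drawn as a double bond. The right-hand side of each member holds two molecules: an open-chain alpha-oxoketene and carbon monoxide, which consists of C9 and O5. Two bonds are gone on the right-hand side, O1-C9 and C9-C10, and the ring is open. No new bond joins atoms that were unconnected on the left-hand side; the remaining changes are changes of bond order. O1-C8 rises to a double bond, the ketone of the alpha-oxoketene. C10-C7 rises to a double bond, within the ketene unit of C7, C10 and O4. C7-C8 drops to a single bond. C9-O5 is drawn double on the left-hand side and triple on the right-hand side. The one group that is changed is the group on C8: difluoromethyl in the difluoromethyl member, 2-furyl in the 2-furyl member. On both sides it stands directly on C8, an atom whose bonds to O1 and C7 change.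

A reaction energy is, for both members, the difference between the separate, relaxed molecules of the two sides, left-hand side subtracted from right-hand side; the same structures, those optimised in the gas phase, are used in both media; lower means further towards the negative; at 1.0 kcal/mol or less apart, two reaction energies are too close to call; only the medium changes; the reaction energies stay electronic and at B3LYP-D3(BJ)/def2-SVP.

In the gas phase the difluoromethyl member shows a reaction energy of 16.5 kcal/mol, the 2-furyl member one of 21.4 kcal/mol: the difluoromethyl member is lower in reaction energy by 4.9 kcal/mol.

In a conductor-like polarizable continuum model of acetonitrile, 18.0 kcal/mol is computed as the reaction energy of the difluoromethyl member, 23.4 kcal/mol as that of the 2-furyl member; the difference comes to 5.4 kcal/mol, and the lower value belongs to the difluoromethyl member.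

The 2-furyl member's reaction energy less the difluoromethyl member's equals the energy of an exchange on paper, in which the 2-furyl member's reaction runs forwards and the difluoromethyl member's backwards.

On going from the gas phase to the conductor-like model of acetonitrile the reaction energy of the difluoromethyl member shifts by +1.5 kcal/mol, the one of the 2-furyl member by +2.0 kcal/mol; that takes the difference from +4.9 kcal/mol to +5.4 kcal/mol: a change of 0.5 kcal/mol.

The count for this class covers 341 pairs built from 235 reactions: signs aside, the median is 1.7 kcal/mol for a reaction energy's shift and 0.4 kcal/mol for a difference's change, and 1.0 kcal/mol bounds the change in eight pairs out of ten; for the 196 pairs that can be ranked in the gas phase, the ranking in the conductor-like model of acetonitrile is the same in 185, reversed in 1 and too close to call in 10; this pair is part of that count.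

For one more pair from the class, take the difference in the conductor-like model of acetonitrile to be its value in the gas phase: within 1.0 kcal/mol of that value eight times out of ten; the ranking is kept in 185 of 196 ranked pairs; for a single reaction energy the median shift is 1.7 kcal/mol, two times the difference's 0.4 kcal/mol or more; what is measured is the change of medium, not the error of the continuum model.

Carried over unchanged, this pair's difference would be off by 0.5 kcal/mol, within the 1.0 kcal/mol allowed; the difluoromethyl member stays the lower member, in the gas phase and in the conductor-like model of acetonitrile.

How often such an estimate holds was counted on some computed cases of the class; for further cases it may hold less often.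

On the same geometries the more reliable ωB97M-V/def2-TZVP gives gas-phase reaction energies of +9.9 kcal/mol for the difluoromethyl member and +13.2 kcal/mol for the 2-furyl member.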